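`C[S@@:1](=[O:2])[C@:5]1(c2c(F)c(F)c(F)c(F)c2F)CC[CH2:9]1`

I start at the carbon that carries the sulfur. C5 bears the sulfoxide sulfur S1 and a pentafluorophenyl ring, and it is part of a four-membered carbon ring. S1 bears a methyl group and the oxygen O2. Next to C5 in that ring stands C9, a methylene carbon, and one of its two hydrogens is H9. So the oxygen of the sulfoxide group on one carbon and a hydrogen on the neighbouring carbon are the atoms I watch.

The step as drawn is `C[S@@:1](=[O:2])[C@:5]1(c2c(F)c(F)c(F)c(F)c2F)CC[CH2:9]1>>C[S:1][OH:2].Fc1c(F)c(F)c([C:5]2=[CH:9]CC2)c(F)c1F`.

As drawn, from left to right, this step is a sulfoxide syn elimination.

Now I go through the changes bond by bond. H9-O2 forms. H9-C9 breaks. C5-S1 breaks. C9-C5 rises to a double bond. S1-O2 drops to a single bond. One molecule on the left becomes two on the right. In the first, the sulfur bears the methyl group and O2, and O2 bears the former H9. The second keeps the four-membered ring, with the pentafluorophenyl ring still on C5.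

That settles the bonds, and I commit to them. Three questions stay open. How high is the saddle point of this step? How far does that number differ from level to level? What does the reaction energy come to at each level?

The saddle point and the minima on both sides were optimised at B3LYP-D3(BJ)/def2-SVP. Every other level is a single point on those geometries. What follows is electronic energy at B3LYP-D3(BJ)/def2-SVP in the gas phase, with each barrier counted from the reactant at its lowest located minimum, wherever nothing else is named.

I take the shifts before any barrier. My starting choice is the level that shares its basis set with the geometry's own level. Going from B3LYP-D3(BJ)/def2-SVP to B3LYP/def2-SVP//B3LYP-D3(BJ)/def2-SVP, in electronic energy in the gas phase, lowers the barrier, counted from the reactant at its lowest located minimum, by 2.3 kcal/mol. Now I take the level that changes the basis set as well. Going from B3LYP-D3(BJ)/def2-SVP to B3LYP/6-31G(d)//B3LYP-D3(BJ)/def2-SVP, in electronic energy in the gas phase, raises the barrier, counted from the reactant at its lowest located minimum, by 1.2 kcal/mol. The remaining level has another functional and another basis set. Going from B3LYP-D3(BJ)/def2-SVP to M06-2X/6-311+G(d,p)//B3LYP-D3(BJ)/def2-SVP, in electronic energy in the gas phase, raises the barrier, counted from the reactant at its lowest located minimum, by 8.9 kcal/mol.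

Now the barriers themselves, in the same order, starting from the geometry's own level. The climb to the saddle point comes to a 23.5 kcal/mol barrier at B3LYP-D3(BJ)/def2-SVP in the gas phase, in electronic energy, above the reactant at its lowest located minimum. I write down a 21.2 kcal/mol barrier at B3LYP/def2-SVP//B3LYP-D3(BJ)/def2-SVP in the gas phase, in electronic energy, above the reactant at its lowest located minimum next. Then I note a 24.7 kcal/mol barrier at B3LYP/6-31G(d)//B3LYP-D3(BJ)/def2-SVP in the gas phase, in electronic energy, above the reactant at its lowest located minimum. The list of barriers closes with a 32.4 kcal/mol barrier at M06-2X/6-311+G(d,p)//B3LYP-D3(BJ)/def2-SVP in the gas phase, in electronic energy, above the reactant at its lowest located minimum.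

That leaves the two ends of the step, the reactant on one side and the two products on the other. Going across, the step carries a 13.7 kcal/mol reaction energy at B3LYP-D3(BJ)/def2-SVP in the gas phase, in electronic energy, between the separate, relaxed molecules of the two sides. Next I write down a 2.7 kcal/mol reaction energy at B3LYP/def2-SVP//B3LYP-D3(BJ)/def2-SVP in the gas phase, in electronic energy, between the separate, relaxed molecules of the two sides. Then I note a 6.1 kcal/mol reaction energy at B3LYP/6-31G(d)//B3LYP-D3(BJ)/def2-SVP in the gas phase, in electronic energy, between the separate, relaxed molecules of the two sides. The remaining entry is an 11.9 kcal/mol reaction energy at M06-2X/6-311+G(d,p)//B3LYP-D3(BJ)/def2-SVP in the gas phase, in electronic energy, between the separate, relaxed molecules of the two sides. Outside that comparison, ωB97M-V/def2-TZVP, which benchmarks usually find more accurate, gives this step a barrier of 38.0 kcal/mol and a reaction energy of +19.9 kcal/mol on the same geometries.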